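As drawn, `Cc1cccc(-[n:2]2[n:4][c:7](C)[o:6][c:5]2=O)c1` and `CC(=O)Oc1cccc(-[n:2]2[n:4][c:7](C)[o:6][c:5]2=O)c1` share a five-membered ring that carries a carbonyl group and a methyl group, with an aryl ring on one of its nitrogens. That nitrogen is N2. It is bonded to the carbonyl carbon C5, while C7, the ring carbon with the methyl group, is bonded to O6. The step is `Cc1cccc(-[n:2]2[n:4][c:7](C)[o:6][c:5]2=O)c1>>Cc1cccc([N-:2][N+:4]#[C:7]C)c1.O=[C:5]=[O:6]`: C7-O6 and N2-C5 break and carbon dioxide leaves. What remains is a chain of N2, N4 and C7 on the aryl ring, drawn with a negative charge on N2 and a positive charge on N4. The one change stands on the aryl ring, meta to the carbon that bears N2 and away from every atom that gains or loses a bond: a methyl group in one member, an acetoxy group in the other.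

The forecaster reasoned that negative charge would gather on N2 as N2-C5 stretched. It thought that a meta group would act on that charge almost entirely inductively. An acetoxy group should stabilise that charge and lower the barrier, while a methyl group should do nothing to help. The forecaster reasoned that the meta position would temper the effect and that the gas phase would leave it undamped. The forecaster expected the acetoxy member to have the lower barrier and put a figure on the gap.

Unless something else is named, an energy here is an electronic energy at ωB97M-V/def2-TZVP on geometries from B3LYP-D3(BJ)/def2-SVP in the gas phase, and a barrier is counted from the reactant at its lowest located minimum. On the direction of the effect, the blind forecast that the acetoxy member would have the lower barrier holds: the barrier in electronic energy above the reactant at its lowest located minimum at ωB97M-V/def2-TZVP//B3LYP-D3(BJ)/def2-SVP in the gas phase for the acetoxy member, 58.8 kcal/mol, is lower than that for the methyl member, 59.9 kcal/mol. The blind forecast of 1.2 kcal/mol for the gap by which the acetoxy member would lie below the other, both barriers taken in electronic energy above the reactant at its lowest located minimum at ωB97M-V/def2-TZVP//B3LYP-D3(BJ)/def2-SVP in the gas phase, came out 0.1 kcal/mol too large, which counts as a hit. Stated as a difference between the two members, the barrier in electronic energy above the reactant at its lowest located minimum at ωB97M-V/def2-TZVP//B3LYP-D3(BJ)/def2-SVP in the gas phase of the methyl member lies 1.1 kcal/mol above that of the acetoxy member.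

The transition states come next. N2-C5 is the breaking bond that touches the atom bearing the aryl ring, and the other breaking bond is C7-O6. By bond order is meant the Wiberg bond order in the IAO basis, by charge the IAO charge, at B3LYP-D3(BJ)/def2-SVP. At the transition state of the methyl member, N2-C5 is less advanced than C7-O6, and at the transition state of the acetoxy member, C7-O6 is further along than N2-C5. The transition state is late in both members. The two members are about the same in the mean share of their change in bond order that the two breaking bonds have made, the charge on C7, the charge on N2, the charge on C5, the charge on O6 and the synchronicity, all at the transition state.

Where the step ends, the reaction energy in electronic energy between the separate, relaxed molecules of the two sides at ωB97M-V/def2-TZVP//B3LYP-D3(BJ)/def2-SVP in the gas phase for the methyl member, 49.6 kcal/mol, is higher than that for the acetoxy member, 47.6 kcal/mol.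

The functional used for the geometries gives barriers of its own. The methyl member shows a 54.3 kcal/mol barrier in electronic energy above the reactant at its lowest located minimum at B3LYP-D3(BJ)/def2-SVP in the gas phase for the methyl member. The acetoxy member shows a 53.3 kcal/mol barrier in electronic energy above the reactant at its lowest located minimum at B3LYP-D3(BJ)/def2-SVP in the gas phase for the acetoxy member.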